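In which ring of atoms do the bonds change? It has six members at the saddle point of this step: `[H]/N=[C:9]([C:4](=O)O)/[CH:3]=[CH:7]\[CH3:1]>>N=[C:9]=[CH:3][CH:7]=[CH2:1].O=[CH:4]O`. Sorted by what happens to the bonds, this step stands with steps that start from one molecule, from two public data sets, recomputed at one level, in which likewise a carbon-hydrogen bond forms, a carbon-carbon bond breaks, a carbon-hydrogen bond breaks, two carbon-carbon single bonds become double bonds and a carbon-carbon double bond becomes a single bond. Of a structure only the changing bonds, and which of them have an atom in common, decide on membership; 9 non-hydrogen atoms is the largest member's size.

What is the starting molecule? It is an open chain of five carbons. C4 is the carbon of a carboxylic acid group, with its carbonyl oxygen and its hydroxyl group. C4 is joined to C9, which carries an imine nitrogen with one hydrogen on it. C9 is joined to C3, and C3-C7 is a cis double bond, with C9 and C1 on the same side. C3 and C7 bear one hydrogen each. C1 is a methyl carbon, and H1 is one of its three hydrogens.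

Which atoms make up the ring at the saddle point? Taken in turn they are H1, C1, C7, C3, C9 and C4, and C4 closes back onto H1.

Which bonds change? C1-H1 breaks and C4-H1 forms. C4-C9 breaks in the same step. Along the chain, C1-C7 rises to a double bond, C3-C7 drops to a single bond and C9-C3 rises to a double bond.

What comes apart? Two molecules result. One is formic acid, with the former H1 now on C4. The other is a ketenimine with a vinyl group: C9 bears double bonds to nitrogen and to C3, and C1 is a methylene end.

Measured from the minimum at the reactant end of the path, the two barriers share one level, B3LYP-D3(BJ)/def2-SVP, which also gave geometries and harmonic frequencies; the gas counts as ideal, 1 atm, 298.15 K; in this class one molecule passes through the saddle point. To reach a free energy of activation the electronic barrier is corrected for zero-point energy, for thermal enthalpy and, through minus the temperature times its change, for entropy. This step's barrier is 62.1 kcal/mol in electronic energy and 58.2 kcal/mol in free energy: a correction of -3.9 kcal/mol. Among 30 steps of this class the correction runs from -5.5 kcal/mol to -2.7 kcal/mol in four cases of five, with -4.2 kcal/mol as its median; the step told here lies inside that range. The rule to carry over: electronic barrier less 4.2 kcal/mol gives the barrier in free energy, within 1.5 kcal/mol for at least four in five counted steps. Applied here the rule yields 57.9 kcal/mol, the calculation 58.2 kcal/mol; that leaves 0.3 kcal/mol, which is inside the margin.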